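Which bonds have to be made and broken in the step `C[C:6](=[CH2:1])[N-:2][N+:5]#[C:9]c1cc(F)cc(F)c1>>C[C:6]1=[N:2][N:5]=[C:9](c2cc(F)cc(F)c2)[CH2:1]1`?

C9-C1 is the one bond to be made, and no bond is broken outright: the other changes are changes of bond order between atoms already joined. The step drawn here, read from left to right, is a 1,5-electrocyclisation of an N-vinyl nitrile imine.

The left side, `C[C:6](=[CH2:1])[N-:2][N+:5]#[C:9]c1cc(F)cc(F)c1`, is an open chain with a formal negative charge on N2 and a formal positive charge on N5, which are bonded to each other. C1 is the methylene end of the vinyl group, a carbon with two hydrogens, double-bonded to C6, and C6 also carries a methyl group and N2. C9 is triple-bonded to N5 and carries a difluorophenyl ring, whose two fluorines stand meta to the ring carbon bonded to C9. The right side, `C[C:6]1=[N:2][N:5]=[C:9](c2cc(F)cc(F)c2)[CH2:1]1`, is a five-membered ring with two adjacent nitrogens and no formal charges. The new bond C9-C1 closes this ring. C6-C1 drops to a single bond, N2-C6 rises to a double bond, and C9-N5 drops to a double bond. C1 ends up as a ring methylene between C6 and C9, with its two hydrogens.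

Electronic energies in the gas phase are used throughout; reaction energies are differences between the reactant and the product, each at its lowest located minimum; only the level of the energy changes: the geometries are those of B3LYP-D3(BJ)/def2-SVP. From M06-2X/def2-TZVP to ωB97M-V/def2-TZVP this step's reaction energy goes from -46.6 kcal/mol to -52.9 kcal/mol; the shift is -6.3 kcal/mol. Over 133 counted steps of this class, the shift has a median of -5.8 kcal/mol, eight of ten from -6.5 kcal/mol to -5.1 kcal/mol; this step, one of those counted, lies inside that span. For a further step of this class, take 5.8 kcal/mol off its reaction energy at M06-2X/def2-TZVP to estimate the one at ωB97M-V/def2-TZVP, give or take 0.7 kcal/mol, that span's farthest reach from its median; such a margin covers the move from one level to the other and says nothing of the error left at the second. On this step: -46.6 kcal/mol less 5.8 kcal/mol gives -52.4 kcal/mol, against -52.9 kcal/mol at ωB97M-V/def2-TZVP; 0.5 kcal/mol apart, inside the margin.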